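I start with the drawings. `C[C:4]#[N+:7][S-:1]` is an open chain: a methyl group on C4, C4 triply bonded to N7, and S1 on N7. N7 is drawn with a positive formal charge and S1 with a negative one. The other molecule is `c1coc([C:9]2=[CH:8]CCC2)n1`. It is a five-membered carbon ring with one double bond. That bond is C8-C9. C9 bears the oxazolyl group, joined through the ring carbon between oxygen and nitrogen. C8 bears one hydrogen. The two alkene ends are different, then, and I keep that in mind.

Now the fork. The chain has two ends, C4 and S1. The alkene has two ends, C8 and C9. Two pairings exist. On path 1, C4-C8 forms and S1-C9 forms: `C[C:4]#[N+:7][S-:1].c1coc([C:9]2=[CH:8]CCC2)n1>>C[C:4]1=[N:7][S:1][C@:9]2(c3ncco3)CCC[C@H:8]12`. On path 2, C4-C9 forms and S1-C8 forms: `C[C:4]#[N+:7][S-:1].c1coc([C:9]2=[CH:8]CCC2)n1>>C[C:4]1=[N:7][S:1][C@@H:8]2CCC[C@:9]12c1ncco1`. Each path makes one carbon-carbon bond and one carbon-sulfur bond. On both paths C8-C9 drops to a single bond. C4-N7 is triple as drawn in the reactant and double as drawn in the product. Each product has a new five-membered ring fused to the carbon ring. On path 1 the oxazolyl group ends up on the carbon bonded to sulfur. On path 2 it ends up on the carbon bonded to C4.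

What would one expect from the structures alone? The forecaster reasoned that sulfur would make a long and forgiving bond to the substituted C9. It reasoned that the methyl group on C4 would then stay away from the oxazolyl group. The forecaster thought that the oxazolyl group would also polarise the alkene and give C8 the large orbital coefficient. The forecaster argued that this pull would send sulfur to C8. The forecaster judged that the two effects would oppose each other. The forecaster expected that the first effect would win where a quaternary centre forms. The forecaster expected that path 1 would have the lower barrier, and it guessed a figure for the gap.

Now the energies. What follows is electronic energy at ωB97M-V/def2-TZVP on geometries from B3LYP-D3(BJ)/def2-SVP in the gas phase wherever nothing else is named, with each barrier counted from the separated molecules. The blind forecast that path 1 would have the lower barrier does not hold: the barrier in electronic energy above the separated molecules at ωB97M-V/def2-TZVP//B3LYP-D3(BJ)/def2-SVP in the gas phase on path 2, 6.6 kcal/mol, is lower than that on path 1, 8.6 kcal/mol. On the size of the gap, the blind forecast of 2.0 kcal/mol for the gap by which path 1 would lie below the other, both barriers taken in electronic energy above the separated molecules at ωB97M-V/def2-TZVP//B3LYP-D3(BJ)/def2-SVP in the gas phase, came out 4.0 kcal/mol too large.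

I walk each path to its saddle point. By bond order is meant the Wiberg bond order in the IAO basis, by charge the IAO charge, at B3LYP-D3(BJ)/def2-SVP. The forming bonds stand at 2.16 Å for C4-C8 and 2.92 Å for S1-C9 at the transition state of path 1. The rival path shows 2.28 Å for C4-C9 and 2.57 Å for S1-C8 at the transition state of path 2. The transition state is early in both paths.

I put the two barriers side by side. The barrier in electronic energy above the separated molecules at ωB97M-V/def2-TZVP//B3LYP-D3(BJ)/def2-SVP in the gas phase of path 1 lies 2.0 kcal/mol above that of path 2. Path 2 is favoured over path 1, of the paths computed.

The products come next. The reaction energy in electronic energy between the separate, relaxed molecules of the two sides at ωB97M-V/def2-TZVP//B3LYP-D3(BJ)/def2-SVP in the gas phase on path 2, -48.2 kcal/mol, and that on path 1, -48.5 kcal/mol, are about the same. Does the gap hang on the method? The barrier in electronic energy above the separated molecules at B3LYP-D3(BJ)/def2-SVP in the gas phase on path 2, 2.3 kcal/mol, and that on path 1, 2.8 kcal/mol, are about the same.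

What sets the two transition states apart? I go atom by atom. The charge on C4 at the transition state of path 2, 0.14 e, and that at the transition state of path 1, 0.13 e, are about the same. The alkene carbons come next. The calculation places -0.15 e on C8 at the transition state of path 1 and 0.00 e on C9. The rival path carries -0.12 e on C8 at the transition state of path 2 and -0.07 e on C9. S1 remains. The charge on S1 at the transition state of path 1, -0.03 e, is more negative than that at the transition state of path 2, 0.03 e. Does the charge on S1 go along with the barrier here? In this pair the lower barrier in electronic energy above the separated molecules at ωB97M-V/def2-TZVP//B3LYP-D3(BJ)/def2-SVP in the gas phase goes with the more positive charge on S1 at the transition state.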